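The question is which bonds change in the step `C[BH-:7](C)[O+:1]=[CH:4]Cc1ccc(C(F)(F)F)cc1>>C[B:7](C)[O:1][CH2:4]Cc1ccc(C(F)(F)F)cc1`, between which atoms, and what barrier two kinds of calculation on one set of geometries give for it.

The bond H7-C4 has to be made and the bond B7-H7 has to be broken. As drawn, from left to right, this step is a hydride shift from boron to carbon in the Lewis adduct of a borane and a carbonyl compound.

The reactant is that adduct, drawn as one molecule. Its boron atom, B7, bears two methyl groups, H7 and O1, and carries a formal negative charge. O1 carries a formal positive charge and is joined to C4 by a double bond. C4 is the carbonyl carbon of an aldehyde: it bears one hydrogen and a methylene group. That methylene group links C4 to a benzene ring, and a trifluoromethyl group stands para to the link on that ring. B7 and C4 are both bonded to O1, so H7 passes between two atoms that share one neighbour, within the one molecule.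

In the same step B7-H7 breaks, H7-C4 forms and C4-O1 drops to a single bond. B7-O1 is drawn as a single bond on both sides of the arrow. The product is a borinic ester: the new bond to H7 gives C4 a second hydrogen, B7 now bears the two methyl groups and O1 and has no formal charge, and O1 is an uncharged oxygen between B7 and C4. The benzene ring, the trifluoromethyl group, the methylene group on the ring and the two methyl groups on B7 keep all their bonds as drawn.

Geometries from B3LYP-D3(BJ)/def2-SVP; on them electronic energies in the gas phase, barriers from the reactant at its lowest located minimum. At M06-2X/def2-TZVP this step's barrier is 10.1 kcal/mol, at ωB97M-V/def2-TZVP 9.8 kcal/mol: a move by -0.3 kcal/mol. Its class, 30 steps computed alike, has a median of +0.1 kcal/mol for that change, with eight of ten from -0.2 kcal/mol to +0.5 kcal/mol: this step lies under the lower end of that span. The class's median move, +0.1 kcal/mol, is small: what counts on a next step of this class computed alike is the allowance: the barrier at M06-2X/def2-TZVP with the median added came within 0.4 kcal/mol of the barrier at ωB97M-V/def2-TZVP in eight of ten or more of these steps. For this step the sum is 10.2 kcal/mol and the barrier at ωB97M-V/def2-TZVP 9.8 kcal/mol: 0.4 kcal/mol apart, within the allowance.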